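In `CC(=O)/[C:5](C)=[S+:9]/[O-:7].c1coc(C[C:4]#[CH:3])n1>>CC(=O)[C@@:5]1(C)[S:9][O:7][C:4](Cc2ncco2)=[CH:3]1`, the bonds to be made are C5-C3 and O7-C4. Reading the left side, C5 carries a methyl group and an acetyl group and is double-bonded to S9, which in turn holds O7; the alkyne has a hydrogen on C3, and C4 carries a methylene link to an oxazole ring. C5-S9 drops to a single bond. C3-C4 goes from triple to double in the drawing. On the right, C5, S9, O7, C4 and C3 stand in one ring of five atoms, C5 holds the methyl and acetyl groups along with S9 and C3, and the methylene link stays on C4.

As drawn, from left to right, this step is a 1,3-dipolar cycloaddition of a sulfine (a thiocarbonyl oxide) to an alkyne. This sulfine has two forms, and this step starts from the one with the larger group on carbon across from the oxygen; its barrier and reaction energy count from that form alone.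

In the calculation the acetyl carbonyl group is s-trans to the C5-S9 bond in the transition state, and the reacting atoms form a ring of five atoms there. Three things are open for anyone planning this step. How high does the saddle point stand above the two separated molecules? How far does that figure move when heat and free-energy terms replace the bare energy? And how far does it move when the method changes and the geometry stays?

The setting, unless another is named: electronic energy, ωB97M-V/def2-TZVP//B3LYP-D3(BJ)/def2-SVP, the gas phase, with a barrier measured from the separated molecules. The plain electronic number for the saddle point comes out as a barrier of 20.9 kcal/mol above the separated molecules, in electronic energy at ωB97M-V/def2-TZVP//B3LYP-D3(BJ)/def2-SVP in the gas phase. Zero-point energy is the next term to bring in, and with it the calculation has a barrier of 21.7 kcal/mol above the separated molecules, in electronic energy with zero-point energy at ωB97M-V/def2-TZVP//B3LYP-D3(BJ)/def2-SVP in the gas phase. The enthalpy of activation is the difference in heat content between the saddle point and the separated molecules. On that count the saddle point stands at a barrier of 21.2 kcal/mol above the separated molecules, in enthalpy at ωB97M-V/def2-TZVP//B3LYP-D3(BJ)/def2-SVP in the gas phase.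

Free energy comes in four versions for this saddle point. The harmonic version comes to a barrier of 34.5 kcal/mol above the separated molecules, in free energy (harmonic, 1 atm) at ωB97M-V/def2-TZVP//B3LYP-D3(BJ)/def2-SVP in the gas phase. Swapping in the low-mode treatment after Grimme brings a barrier of 35.7 kcal/mol above the separated molecules, in free energy (low modes after Grimme, 1 atm) at ωB97M-V/def2-TZVP//B3LYP-D3(BJ)/def2-SVP in the gas phase. Putting that treatment on the molar standard state brings a barrier of 33.8 kcal/mol above the separated molecules, in free energy (low modes after Grimme, 1 M) at ωB97M-V/def2-TZVP//B3LYP-D3(BJ)/def2-SVP in the gas phase. The harmonic version on the same molar footing stands at a barrier of 32.6 kcal/mol above the separated molecules, in free energy (harmonic, 1 M) at ωB97M-V/def2-TZVP//B3LYP-D3(BJ)/def2-SVP in the gas phase.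

Now the method. The geometries stay as optimised, and only the level used for the energy is swapped. The barrier in electronic energy above the separated molecules in the gas phase, always with the saddle point and the minima on both sides as optimised at B3LYP-D3(BJ)/def2-SVP, comes to 11.6 kcal/mol at B3LYP-D3(BJ)/def2-SVP, 18.7 kcal/mol at B3LYP-D3(BJ)/def2-TZVP, 19.2 kcal/mol at ωB97X-D/6-311+G(d,p), 17.2 kcal/mol at ωB97X-D/def2-SVP and 20.9 kcal/mol at ωB97M-V/def2-TZVP. Three of these levels can also be read against the geometry's own level. Taking them one at a time, with B3LYP-D3(BJ)/def2-SVP as the reference, B3LYP-D3(BJ)/def2-TZVP//B3LYP-D3(BJ)/def2-SVP gives a barrier, counted from the separated molecules, that is 7.1 kcal/mol higher, in electronic energy in the gas phase. Next, with B3LYP-D3(BJ)/def2-SVP as the reference, ωB97X-D/def2-SVP//B3LYP-D3(BJ)/def2-SVP gives a barrier, counted from the separated molecules, that is 5.6 kcal/mol higher, in electronic energy in the gas phase. Then, with B3LYP-D3(BJ)/def2-SVP as the reference, ωB97X-D/6-311+G(d,p)//B3LYP-D3(BJ)/def2-SVP gives a barrier, counted from the separated molecules, that is 7.6 kcal/mol higher, in electronic energy in the gas phase.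

Last comes where the step leads. The step has a -50.8 kcal/mol reaction energy between the minima at the two ends of the path, in electronic energy at B3LYP-D3(BJ)/def2-SVP in the gas phase. The step ends on a -43.8 kcal/mol reaction energy between the minima at the two ends of the path, in electronic energy at ωB97M-V/def2-TZVP//B3LYP-D3(BJ)/def2-SVP in the gas phase.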